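The reactant `[H]/N=C([CH:9]=[O:5])\[C:3](C)=[CH:6]/[OH:4]` is a short chain built around an imine carbon. On one side this carbon bears the aldehyde group, C9 with its oxygen O5. On the other side it bears C3, which carries a methyl group and is joined by a double bond to C6. C6 in turn bears the hydroxyl oxygen O4 with the hydrogen H4. C3 and C9 are therefore separated by one atom only, the imine carbon, and a bond between them closes a ring of three carbon atoms. That is what the product `[H]/N=C1/[CH:9]([OH:5])[C:3]1(C)[CH:6]=[O:4]` shows. C3-C9 forms. O4-H4 breaks and O5-H4 forms, so that the hydrogen passes from one oxygen to the other. C3-C6 drops to a single bond, C6-O4 rises to a double bond, and C9-O5 drops to a single bond. The former aldehyde carbon ends as a ring atom with a hydroxyl group, and C6 ends as a new aldehyde group on C3. The reacting atoms C3, C6, O4, H4, O5 and C9 make up a ring of six atoms at the transition state.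

From the structures alone one would expect the hydrogen to move with little effort. The forecaster reasoned that H4 has a short path from O4 to O5, and it reasoned that the two carbon atoms would have to be forced toward each other against the preference of the conjugated chain. It expected the small ring with its exocyclic imine to be costly, and it expected the loss of conjugation to add to that cost. The forecaster concluded that the barrier would be high and that the transition state would look like the product. On the sequence, the forecaster thought that O4-H4 would stretch first, that O5-H4 would then be completed, and that the ring closure would come last. It pictured the hydrogen transfer and the ring closure as two distinct phases passing through a single transition state.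

Two conventions are needed to follow the path: by bond order is meant the Wiberg bond order in the IAO basis, by charge the IAO charge, and barriers are counted from the minimum at the reactant end of the path; unless something else is named they are given in electronic energy, in the gas phase, at B3LYP-D3(BJ)/def2-SVP. The place to look is the top of the path, where the hydrogen and the two ring carbons can be located side by side: at 61% of the stretch of the path in which the bonds change the electronic energy at B3LYP-D3(BJ)/def2-SVP in the gas phase is 35.2 kcal/mol above the minimum at the reactant end of the path, with C3-C9 at 1.94 Å (bond order 0.52), O5-H4 at 1.01 Å (0.69), O4-H4 at 1.61 Å (0.16). On the position of this point: the blind forecast that the transition state would be late holds: judged by how far the bond changes have come, the transition state is late. For the climb the calculation gives a barrier of 35.2 kcal/mol in electronic energy above the minimum at the reactant end of the path at B3LYP-D3(BJ)/def2-SVP in the gas phase. A single-point energy on the same geometry gives a barrier of 33.8 kcal/mol in electronic energy above the minimum at the reactant end of the path at ωB97M-V/def2-TZVP//B3LYP-D3(BJ)/def2-SVP in the gas phase. On the height: the blind forecast of 45.0 kcal/mol for the barrier in electronic energy above the minimum at the reactant end of the path at B3LYP-D3(BJ)/def2-SVP in the gas phase was 9.8 kcal/mol too high.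

What remains to look at beyond the top is the distance between C3 and C9 and the energy that goes with it. Close to the end of the stretch, at 96% of the stretch of the path in which the bonds change the electronic energy at B3LYP-D3(BJ)/def2-SVP in the gas phase is 33.7 kcal/mol above the minimum at the reactant end of the path, with C3-C9 at 1.70 Å (bond order 0.72), O5-H4 at 0.98 Å (0.76), O4-H4 at 1.79 Å (0.09).

Do the two bonds to the hydrogen change one after the other? On the sequence: the blind forecast that O4-H4 would change before O5-H4 along the path does not hold: along the path O4-H4 and O5-H4 change together. On the shape of the path: the forecast that the path would run in two stages does not hold: the path runs in one stage.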